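The groups are what I read off `COC(=O)[C:7](/[CH:9]=[CH:3]/c1ccccc1Cl)=[N+:1]=[N-:2]>>COC(=O)[C:7]1=[CH:9][C@@H:3](c2ccccc2Cl)[N:2]=[N:1]1` before anything else. C7 is the diazo carbon. It carries no hydrogen; it holds the methyl ester group through that group's carbonyl carbon, N1 of the diazo unit, and the alkene carbon C9. C9 has one hydrogen and sits next to C3, which has one hydrogen as well and the aryl ring. That ring is a phenyl ring with a chlorine on the ring carbon right beside the point of attachment, the ortho position. The alkene is drawn trans: the diazo carbon at one end and the aryl ring at the other stand on opposite sides of the double bond. At the outer end of the diazo unit, N2 is terminal: it bears the formal minus charge and is bonded to N1 alone, and N1 bears the formal plus charge.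

As drawn, from left to right, this step is a 1,5-electrocyclisation of a vinyldiazo compound to a 3H-pyrazole.

Nothing enters and nothing leaves, and the product is an isomer of the reactant. Count along the chain from N2: N1, C7, C9, C3. That is five atoms, so joining the two ends closes a five-membered ring. The one new bond is C3-N2: it forms between the terminal nitrogen and the alkene carbon that carries the aryl ring. No bond breaks outright. C3-C9 drops to a single bond, and C9-C7 rises to a double bond, so the carbon-carbon double bond moves one position along the chain, from the C3 end to the C7 end; C7-N1 drops to a single bond. N1-N2 is drawn double on both sides.

In the product, C3 is a ring carbon with four single bonds: to C9, to N2, to its hydrogen and to the aryl ring. It is drawn as a stereocentre. The aryl ring therefore sits directly on one atom of the new bond. C7 stays bonded to N1 and keeps the ester group, and C9 keeps its hydrogen. C9 stands between C7 and C3 in the ring, so the ester group and the aryl ring sit on ring atoms separated by that one carbon. The formal charges of the diazo unit are gone: both nitrogens of the product are neutral as drawn.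

How far a bond has come means the share that it has made of its change in Wiberg bond order between the path's two ends; energies are electronic, at B3LYP-D3(BJ)/def2-SVP, in the gas phase, counted from the minimum at the reactant end of the path. 27.2 kcal/mol is the barrier, +6.2 kcal/mol the reaction energy. The saddle point has C3-N2 at 2.16 Å (bond order 0.43). At the saddle point the forming bond has come 40% of its way; its class, 58 steps computed alike, has a median of 41%, with eight of ten from 38% to 43%: this step lies inside that span. Up to a reaction energy of -2.4 kcal/mol, their median, these steps make up the half with the lower reaction energies, with saddle points at a median of 40%; the other half at 42%: in this class the bonds have come less far at the saddle points of the steps with the lower reaction energies; this step is of the half with the higher reaction energies. Three classes, computed alike and ordered by their median reaction energies, each with that median and, behind it, the median of how far the bonds have come at its saddle points: a retro-Diels-Alder loss of dinitrogen from a 3,6-dihydropyridazine to a diene, 274 steps: -31.5 kcal/mol, 38%; a 1,3-dipolar cycloaddition of an azimine to an alkene, 45 steps: -26.9 kcal/mol, 39%; this step's class, 58 steps: -2.4 kcal/mol, 41%. In this step's class the bonds have come within 3 points of the class's median in eight of ten or more of the steps: so much to allow for on a next step of the class; less far the lower that next step's reaction energy. On the same geometries the more reliable ωB97M-V/def2-TZVP gives this step a reaction energy of -3.5 kcal/mol. Whether the step is uphill or downhill therefore depends on the level. At ωB97M-V/def2-TZVP the median reaction energy for this step's class would be about -9 kcal/mol in place of -2.4 kcal/mol.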